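Four bonds change in `N[O:3][C:4](=O)/C=[CH:7]\[C:6](N)=O>>N[O:3][C:6](N)=O.O=[c:4]1c[cH:7]1`. C6-O3 forms and C4-C7 forms; C6-C7 breaks and C4-O3 breaks.

What do these changes do to the skeleton? In `N[O:3][C:4](=O)/C=[CH:7]\[C:6](N)=O` the oxygen O3 links an amino group to the carbonyl carbon C4, and C7 is the alkene carbon that bears the amide carbon C6. O3 and C7 trade partners. O3 ends up on C6, which gives `NOC(N)=O`. C4 ends up on C7, and C4 is already joined to the other alkene carbon, so a three-membered ring closes in `O=c1cc1`.

What shape does the saddle point take? The reacting atoms O3, C4, C7 and C6 form a ring of four atoms at the saddle point.

How high is the climb to that saddle point, and where does the product side lie? A convention has to come in here: the level is B3LYP-D3(BJ)/def2-SVP in the gas phase and the energies are given in electronic energy, unless something else is named; a barrier is counted from the minimum at the reactant end of the path. On its own optimised geometries the calculation gives a barrier of 82.0 kcal/mol in electronic energy above the minimum at the reactant end of the path at B3LYP-D3(BJ)/def2-SVP in the gas phase. For the far end of the path it finds a reaction energy in electronic energy between the minima at the two ends of the path at B3LYP-D3(BJ)/def2-SVP in the gas phase that comes to 40.0 kcal/mol.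

What does the dispersion term contribute? With the term left out, the single points yield a barrier of 82.4 kcal/mol in electronic energy above the minimum at the reactant end of the path at B3LYP/def2-SVP//B3LYP-D3(BJ)/def2-SVP in the gas phase. Stated as a shift, at B3LYP-D3(BJ)/def2-SVP, in electronic energy, the D3(BJ) dispersion term moves the barrier, counted from the minimum at the reactant end of the path, by 0.4 kcal/mol, which counts as about the same. The two end minima are then separated by a reaction energy in electronic energy between the minima at the two ends of the path at B3LYP/def2-SVP//B3LYP-D3(BJ)/def2-SVP in the gas phase that comes to 36.9 kcal/mol.

What comes out at the next level, which changes functional and basis set alike? The single points there return a barrier of 83.9 kcal/mol in electronic energy above the minimum at the reactant end of the path at M06-2X/def2-TZVP//B3LYP-D3(BJ)/def2-SVP in the gas phase. Set against B3LYP-D3(BJ)/def2-SVP, M06-2X/def2-TZVP//B3LYP-D3(BJ)/def2-SVP raises the barrier, counted from the minimum at the reactant end of the path, by 1.9 kcal/mol, both in electronic energy in the gas phase. The product side is described by a reaction energy in electronic energy between the minima at the two ends of the path at M06-2X/def2-TZVP//B3LYP-D3(BJ)/def2-SVP in the gas phase that comes to 36.2 kcal/mol.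

And at the remaining level? Its single points lead to a barrier of 83.2 kcal/mol in electronic energy above the minimum at the reactant end of the path at ωB97M-V/def2-TZVP//B3LYP-D3(BJ)/def2-SVP in the gas phase, and for the two ends of the path to a reaction energy in electronic energy between the minima at the two ends of the path at ωB97M-V/def2-TZVP//B3LYP-D3(BJ)/def2-SVP in the gas phase that comes to 39.6 kcal/mol. Set against B3LYP-D3(BJ)/def2-SVP, ωB97M-V/def2-TZVP//B3LYP-D3(BJ)/def2-SVP raises the barrier, counted from the minimum at the reactant end of the path, by 1.3 kcal/mol, both in electronic energy in the gas phase.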